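`C[Si](C)(C)[C:7]#[N+:1][O-:8].C[C:3]1=[CH:4]C1`

A trimethylsilyl group sits on C7 of `C[Si](C)(C)[C:7]#[N+:1][O-:8]`, at one end of the three-atom unit of C7, N1 and O8; N1 and O8 carry no further group. In the partner `C[C:3]1=[CH:4]C1`, a methyl group sits on C3 and a hydrogen sits on C4. C3 and C4 share the double bond of a three-membered ring, and the third ring member is an unlabelled methylene group bonded to each of them. The reaction as drawn is `C[Si](C)(C)[C:7]#[N+:1][O-:8].C[C:3]1=[CH:4]C1>>C[Si](C)(C)[C:7]1=[N:1][O:8][C@@:3]2(C)C[C@@H:4]12`. The step drawn here, read from left to right, is a 1,3-dipolar cycloaddition of a nitrile oxide to an alkene.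

In the nitrile oxide, C7 is joined to N1 by a triple bond, N1 bears a formal positive charge, and O8 bears a formal negative charge. The two ends of the three-atom unit are C7 and O8, and the two ends of the double bond are C3 and C4. The labels pair them crosswise: the carbon that bears silicon meets the carbon that bears hydrogen, and the oxygen meets the carbon that bears the methyl group. C7-C4 forms as a new carbon-carbon bond. O8-C3 forms as a new carbon-oxygen bond. Two bonds form in this step, and none breaks as drawn. C7-N1 drops to a double bond, and C4-C3 drops to a single bond. At the saddle point, the reacting atoms C7, N1, O8, C3 and C4 form a ring of five atoms.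

The product `C[Si](C)(C)[C:7]1=[N:1][O:8][C@@:3]2(C)C[C@@H:4]12` contains a new five-membered ring that shares C3 and C4 with the three-membered ring. C3 now bears O8, and C4 now bears C7, while the formal charges on N1 and O8 are gone.

Both barriers count from the separated molecules, at B3LYP-D3(BJ)/def2-SVP, with geometries and harmonic frequencies of that level, as ideal gases at 298.15 K and 1 atm each; in this class two molecules meet at the saddle point. From electronic to Gibbs free energy a barrier adds three changes: zero-point energy, thermal enthalpy, and entropy times minus the temperature. A correction of +12.0 kcal/mol leads from 10.3 kcal/mol in electronic energy to 22.3 kcal/mol in free energy. The entropy term alone comes to +11.8 kcal/mol: at the saddle point two molecules move as one unit, and free motion has turned into vibration. 1,460 reactions of the class are counted: their median correction is +13.2 kcal/mol, and four of five run from +11.6 kcal/mol to +14.5 kcal/mol; here it lies inside that range. Among these reactions a correction of +13.2 kcal/mol brought the electronic barrier to the one in free energy, within a margin of 1.6 kcal/mol, in at least four cases in five. 10.3 kcal/mol plus 13.2 kcal/mol makes 23.5 kcal/mol; computed: 22.3 kcal/mol; the gap, 1.2 kcal/mol, lies inside the margin.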